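`COc1cccc([C:4]#[N+:7][S-:2])c1.C[C:8]#[C:1]Br`

The aryl ring on C4 carries a methoxy group meta to the attachment point. C4 is joined to N7 by a triple bond, and N7 carries S2. On the alkyne, C8 bears a methyl group and C1 bears bromine. The reaction as drawn is `COc1cccc([C:4]#[N+:7][S-:2])c1.C[C:8]#[C:1]Br>>COc1cccc(-[c:4]2[n:7][s:2][c:1](Br)[c:8]2C)c1`. Two bonds form, C4-C8 and S2-C1. The product holds a five-membered ring of three carbons, one nitrogen and one sulfur.

As drawn, from left to right, this step is a 1,3-dipolar cycloaddition of a nitrile sulfide to an alkyne.

What might be guessed from these structures alone? The forecaster reasoned that a nitrile sulfide was a high-energy dipole with a fragile nitrogen-sulfur linkage. It judged that bromine made C1 the more electrophilic end of an activated alkyne. Such a reactive dipole should face a low barrier. The forecaster expected a strongly downhill step as well. It reasoned that an unstable dipole would gain two new sigma bonds and an aromatic ring.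

How high is the climb? What follows is electronic energy at ωB97M-V/def2-TZVP on geometries from B3LYP-D3(BJ)/def2-SVP in the gas phase wherever nothing else is named, with each barrier counted from the separated molecules. The calculation gives a barrier of 14.5 kcal/mol in electronic energy above the separated molecules at ωB97M-V/def2-TZVP//B3LYP-D3(BJ)/def2-SVP in the gas phase. The blind forecast of 12.0 kcal/mol for the barrier in electronic energy above the separated molecules at ωB97M-V/def2-TZVP//B3LYP-D3(BJ)/def2-SVP in the gas phase lies 2.5 kcal/mol under the calculated value.

What happens to that figure when the nuclei are counted? Zero-point motion brings a barrier of 15.0 kcal/mol in electronic energy with zero-point energy above the separated molecules at ωB97M-V/def2-TZVP//B3LYP-D3(BJ)/def2-SVP in the gas phase. The enthalpy stands at a barrier of 14.8 kcal/mol in enthalpy above the separated molecules at ωB97M-V/def2-TZVP//B3LYP-D3(BJ)/def2-SVP in the gas phase.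

And the free energy? The free energy of activation is the difference in Gibbs energy between the saddle point and its starting state, the quantity that enters a rate constant. The harmonic treatment yields a barrier of 26.2 kcal/mol in free energy (harmonic, 1 atm) above the separated molecules at ωB97M-V/def2-TZVP//B3LYP-D3(BJ)/def2-SVP in the gas phase. The treatment of the low modes brings a barrier of 27.4 kcal/mol in free energy (low modes after Grimme, 1 atm) above the separated molecules at ωB97M-V/def2-TZVP//B3LYP-D3(BJ)/def2-SVP in the gas phase.

Does the standard state matter? The harmonic modes, taken at the molar standard state, yield a barrier of 24.3 kcal/mol in free energy (harmonic, 1 M) above the separated molecules at ωB97M-V/def2-TZVP//B3LYP-D3(BJ)/def2-SVP in the gas phase. The low modes, taken at that same state, yield a barrier of 25.6 kcal/mol in free energy (low modes after Grimme, 1 M) above the separated molecules at ωB97M-V/def2-TZVP//B3LYP-D3(BJ)/def2-SVP in the gas phase.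

Where does the count begin? The two partners also form a complex, a minimum at the reactant end of the path. From that minimum the saddle point stands at a barrier of 20.8 kcal/mol in electronic energy above the complex of the two partners at ωB97M-V/def2-TZVP//B3LYP-D3(BJ)/def2-SVP in the gas phase. The free energy from this zero comes to a barrier of 21.4 kcal/mol in free energy (low modes after Grimme, 1 atm) above the complex of the two partners at ωB97M-V/def2-TZVP//B3LYP-D3(BJ)/def2-SVP in the gas phase.

How far apart do the two zeros lie? Counted from the complex of the two partners the barrier in electronic energy at B3LYP-D3(BJ)/def2-SVP in the gas phase is 8.5 kcal/mol higher than counted from the separated molecules. Keep basis-set superposition in mind: with a double-zeta basis, partners that sit close use each other's basis functions, so the complex and the saddle point both come out a few kcal/mol too low relative to the separated molecules.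

Where does the step lead? The path closes with a -80.3 kcal/mol reaction energy in electronic energy between the minima at the two ends of the path at ωB97M-V/def2-TZVP//B3LYP-D3(BJ)/def2-SVP in the gas phase. The same path shows a -70.6 kcal/mol reaction energy in electronic energy between the minima at the two ends of the path at B3LYP-D3(BJ)/def2-SVP in the gas phase. The free molecules show a -87.2 kcal/mol reaction energy in electronic energy between the separate, relaxed molecules of the two sides at ωB97M-V/def2-TZVP//B3LYP-D3(BJ)/def2-SVP in the gas phase. The blind forecast of -65.0 kcal/mol for the reaction energy in electronic energy between the separate, relaxed molecules of the two sides at ωB97M-V/def2-TZVP//B3LYP-D3(BJ)/def2-SVP in the gas phase lies 22.2 kcal/mol over the calculated value.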